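The forecaster could see the drawn structures, the bonds that change, the level and the medium. It could see no number of the calculation.

What does the step look like on paper? It is drawn as `Br[c:2]1[cH:3][cH:4]o[cH:9]1.FC(F)[CH:7]=[O:8]>>FC(F)[C@H:7]1[C@H:9]2O[C@H:4]([CH:3]=[C:2]2Br)[O:8]1`.

The step drawn here, read from left to right, is a hetero-Diels-Alder reaction of a diene with a heterodienophile.

Partner A is `Br[c:2]1[cH:3][cH:4]o[cH:9]1`, which bears C2, C3, C4 and C9, and partner B is `[O:8]=[CH:7]C(F)F`, which bears C7 and O8.

Which atoms are involved? The five-membered ring of partner A holds C2, C3, C4, C9 and one oxygen. C4 and C9 each stand next to that oxygen, and C2 carries the bromine. C7 of partner B carries the difluoromethyl group. Two bonds form, C9-C7 and C4-O8, so a new ring closes across the old one. C7-O8, C9-C2 and C3-C4 drop to single bonds, and C2-C3 rises to a double bond.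

How high should the climb be? The forecaster reasoned that the ring of partner A would be reluctant to react because it would sacrifice its ring stabilization. It judged that the carbonyl group would be reluctant too, because its pi bond would be strong and polarized. It thought the difluoromethyl group on C7 should help by making the carbonyl carbon more electrophilic. The forecaster expected the entropy lost in joining two molecules to raise the free-energy barrier above the electronic one. The forecaster inferred a figure for the barrier from these costs.

What should the new bonds look like at the saddle point? The forecaster reasoned that the clear polarization of the partners would make the two bonds unequal. It pictured a distance of its own for C9-C7 and for C4-O8.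

Where should the saddle point stand on the path? The forecaster assumed that the adduct would be hardly more stable than the separated molecules. It concluded that the transition state would sit around the middle of the path.

How high is the climb in the calculation? What follows is free energy (harmonic, 1 M) at ωB97M-V/def2-TZVP on geometries from B3LYP-D3(BJ)/def2-SVP in the gas phase, with each barrier counted from the separated molecules, wherever nothing else is named. For the cost of distorting the partners, the 26.5 kcal/mol of electronic energy to distort partner A, the 19.5 kcal/mol of electronic energy to distort partner B and the electronic interaction energy of -31.7 kcal/mol between them add up to the barrier of 14.3 kcal/mol in electronic energy above the separated molecules at B3LYP-D3(BJ)/def2-SVP in the gas phase. Turning to free energy, with the saddle point and the minima on both sides kept as optimised at B3LYP-D3(BJ)/def2-SVP, the barrier in free energy (harmonic, 1 M) above the separated molecules in the gas phase comes to 27.8 kcal/mol at B3LYP-D3(BJ)/def2-SVP, 31.5 kcal/mol at B3LYP-D3(BJ)/def2-TZVP, 27.8 kcal/mol at M06-2X/6-31G(d), 24.1 kcal/mol at PBE0-D3(BJ)/def2-SVP and 30.4 kcal/mol at ωB97M-V/def2-TZVP. The blind forecast of 30.0 kcal/mol for the barrier in free energy (harmonic, 1 M) above the separated molecules at ωB97M-V/def2-TZVP//B3LYP-D3(BJ)/def2-SVP in the gas phase lies 0.4 kcal/mol under the calculated value and counts as a hit.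

How far apart are the reacting atoms? The optimised saddle point has a C9-C7 distance of 1.84 Å at the transition state, beside a C9-C7 distance of 1.56 Å at the product end of the path. The blind forecast of 2.10 Å for C9-C7 at the transition state is 0.26 Å longer than the calculated value.

The carbon-oxygen bond is the next question. The computed structure has a C4-O8 distance of 2.08 Å, beside a C4-O8 distance of 1.45 Å at the product end of the path. The blind forecast of 2.40 Å for C4-O8 at the transition state is 0.32 Å longer than the calculated value.

Which way does charge run between the partners? Charges are IAO charges and bond orders are Wiberg bond orders in the IAO basis, at B3LYP-D3(BJ)/def2-SVP. Partner A has given up 0.32 e of charge at the transition state, and partner B has taken up 0.32 e of charge at the transition state. Among the frontier orbitals, the gap from the HOMO of partner A to the LUMO of partner B at B3LYP-D3(BJ)/def2-SVP, 4.6 eV, is smaller than the gap from the HOMO of partner B to the LUMO of partner A at B3LYP-D3(BJ)/def2-SVP, 7.7 eV.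

How far has each bond come? The ring of partner A shows a C2-C3 bond order of 1.56 at the transition state, a C9-C2 bond order of 1.17 and a C3-C4 bond order of 1.27. The carbonyl group of partner B stands at a C7-O8 bond order of 1.36. The two new bonds carry a C9-C7 bond order of 0.60 and a C4-O8 bond order of 0.33. C9-C7 has made 63% of its change in bond order, and C4-O8 has made 36% of its change in bond order. On average the two forming bonds stand at 50% of their change in bond order. The blind forecast that the transition state would be central holds: this is a central transition state.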